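`C[C:8]1=[C:3](c2ccc(F)cc2)[CH2:7][C:2](=[O:5])[CH2:4]1>>C[C:8]([C:3](c1ccc(F)cc1)=[CH2:7])=[CH2:4].[C-:2]#[O+:5]`

`C[C:8]1=[C:3](C2CCCC2)[CH2:7][C:2](=[O:5])[CH2:4]1>>C[C:8]([C:3](C1CCCC1)=[CH2:7])=[CH2:4].[C-:2]#[O+:5]`

Taken from left to right as drawn, each of the two reactions is a cheletropic loss of carbon monoxide from a cyclic ketone to a diene.

The single change between the two structures is the group on C3: a 4-fluorophenyl group in the 4-fluorophenyl member, a cyclopentyl group in the cyclopentyl member. In each member the left-hand side is one molecule, a five-membered ring of C2, C7, C3, C8 and C4, with C2 as the ketone carbon bearing O5 and a double bond between C3 and C8. The right-hand side is two molecules: carbon monoxide, made of C2 and O5, and an open-chain diene, made of the other four ring atoms and what they carry. The changes in bonds are the same for both members. C7-C2 breaks and C4-C2 breaks, and the ring is gone. C7-C3 rises to a double bond, and C8-C4 rises to a double bond. C3-C8 drops to a single bond. C2-O5, a double bond on the left-hand side, is drawn as a triple bond on the right-hand side, with a formal negative charge on C2 and a formal positive charge on O5. The changed group sits on C3 on each side, an atom whose bonds change. On the left-hand side, C7 stands between C3 and C2.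

Lower means further towards the negative; at 1.0 kcal/mol or less apart, two reaction energies are too close to call; for both members the reaction energy is taken between the separate, relaxed molecules of the two sides, right-hand side less left-hand side; the four reaction energies are computed at B3LYP-D3(BJ)/def2-SVP for the gas phase; reactants and products keep the structures optimised at B3LYP-D3(BJ)/def2-SVP, where their harmonic frequencies are computed as well; free energy is meant at 298.15 K, with each molecule as an ideal gas at 1 atm; two product molecules have more free motion than the one reactant had, and only the free energy counts that gain of entropy. The reaction energies in electronic energy are 32.6 kcal/mol (the 4-fluorophenyl member) and 32.9 kcal/mol (the cyclopentyl member), 0.3 kcal/mol from each other: no lower member is named. In free energy the reaction energy of the 4-fluorophenyl member is 18.3 kcal/mol and that of the cyclopentyl member 19.6 kcal/mol: a difference of 1.3 kcal/mol, and the 4-fluorophenyl member lies lower. The difference, the cyclopentyl member's reaction energy less the 4-fluorophenyl member's, is what a formal exchange would cost or give: the cyclopentyl member's reaction forwards together with the 4-fluorophenyl member's backwards. The step from electronic energy to free energy changes the reaction energy of the 4-fluorophenyl member by -14.3 kcal/mol and that of the cyclopentyl member by -13.3 kcal/mol: the difference goes from +0.3 kcal/mol to +1.3 kcal/mol, a change of 1.0 kcal/mol. From 264 reactions of this class 320 pairs were formed and counted: by size, reaction energies shift by 14.8 kcal/mol in the median and differences change by 0.3 kcal/mol; eight in ten differences change by no more than 0.7 kcal/mol; 192 pairs can be ranked in electronic energy, and in free energy the ranking is unchanged in 163, reversed in none and lost, as too close, in 29; the pairs counted for the class include this pair. If a pair is a new one of this class, no correction is applied: the difference in electronic energy is taken over in free energy, and eight times out of ten that misses by 0.7 kcal/mol or less; in 163 of the 192 ranked pairs the lower member stays the same; a difference changes by 0.3 kcal/mol in the median, a reaction energy on its own shifts by 14.8 kcal/mol: at least twice as much; whether the harmonic treatment is right in itself, these counts do not say. The rule, applied to this pair, misses by 1.0 kcal/mol, outside the 0.7 kcal/mol allowed; and a ranking is possible in free energy (the 4-fluorophenyl member lower) but not in electronic energy.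

How often such an estimate holds was counted on some computed cases of the class; for further cases it may hold less often.

On the same geometries the more reliable ωB97M-V/def2-TZVP gives electronic reaction energies of +26.6 kcal/mol for the 4-fluorophenyl member and +27.4 kcal/mol for the cyclopentyl member.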